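What the forecaster could see: the structures, the bonds that change, the level, the medium and the question. What it could not see: any number from the calculation.

The reaction as drawn is `[CH:4]#[N+:9][CH2-:1].C[C:6]#[C:3]c1ccc(F)cc1>>C[C:6]1=[C:3](c2ccc(F)cc2)[CH:4]=[N:9][CH2:1]1`. As drawn, from left to right, this step is a 1,3-dipolar cycloaddition of a nitrile ylide to an alkyne. Partner A is `[CH:4]#[N+:9][CH2-:1]`, which bears C1, C4 and N9, and partner B is `C[C:6]#[C:3]c1ccc(F)cc1`, which bears C3 and C6.

Reading the drawing: in partner A, C4 shares a triple bond with N9, and N9 is bonded to C1, with a formal plus on N9 and a formal minus on C1. In partner B, C3 and C6 share a triple bond. C3 carries the fluorinated aryl ring and C6 carries the methyl group. Two bonds form, C4-C3 and C1-C6, so a ring closes. The product is a five-membered ring with one nitrogen and two double bonds.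

The forecaster reasoned that this unsubstituted ylide was about as reactive as a dipole of its kind could be. It expected a low barrier above the complex of the two partners. The forecaster pictured a filled orbital concentrated on C1 that would donate into the empty orbital of the alkyne, though placing it on C1 was probably a mistake, as this ylide's highest filled orbital is usually held to be largest on C4. The forecaster argued that the aryl ring would polarize the triple bond and place the larger lobe of that empty orbital on C6. C3 should cope best with the electron density arriving as a bond forms at the other end. The forecaster concluded that C1-C6 would be the shorter forming bond at the transition state and that C4-C3 would stand at a greater distance. The forecaster expected an early transition state because the dipole was so reactive and the step so strongly exothermic. Both forming bonds should still be long there, and both partners should stay close to their isolated shapes.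

Now the calculation. The path runs in one stage. The optimised saddle point has C4-C3 at 2.47 Å at the transition state. The forecast of 2.65 Å for C4-C3 is 0.18 Å longer than the calculated value. For the other new bond the structure shows C1-C6 at 2.44 Å. The forecast of 2.25 Å for C1-C6 is 0.19 Å shorter than the calculated value. The closed ring carries C4-C3 at 1.48 Å at the product end of the path and C1-C6 at 1.51 Å.

Bookkeeping for what comes next: the bond orders are of Wiberg's kind, in the IAO basis and the charges are IAO charges, at B3LYP-D3(BJ)/def2-SVP. Of the bonds already present in the partners, the saddle point has C3-C6 with a bond order of 2.51 at the transition state and N9-C1 with a bond order of 1.46. Turning to the new bonds, the bond order of C4-C3 at the transition state, 0.20, and that of C1-C6, 0.22, are about the same. C4-C3 has covered 18% of the way to its product bond order at the transition state, and C1-C6 has covered 21% of the way to its product bond order. On average the two forming bonds stand at 20% of their change in bond order. The blind forecast that the transition state would be early holds: the transition state is early. On the charge side, partner A has given up 0.10 e of charge at the transition state, and partner B has taken up 0.10 e of charge at the transition state.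

Now the energies: here the level is ωB97M-V/def2-TZVP//B3LYP-D3(BJ)/def2-SVP in the gas phase, energies are told in electronic energy and a barrier is measured from the complex of the two partners, save where something else is named. Deforming each partner into its saddle-point shape is the cost side: the electronic distortion energy of partner A at B3LYP-D3(BJ)/def2-SVP in the gas phase, 10.8 kcal/mol, is larger than that of partner B, 9.7 kcal/mol. Against those two stands an electronic interaction energy of -10.5 kcal/mol between the two distorted partners at the transition state at B3LYP-D3(BJ)/def2-SVP in the gas phase. The step from end to end comes to a reaction energy of -89.1 kcal/mol at ωB97M-V/def2-TZVP//B3LYP-D3(BJ)/def2-SVP in the gas phase, in electronic energy, between the minima at the two ends of the path. Then the climb to the saddle point. Level after level on the same structures (the saddle point and the minima on both sides, from B3LYP-D3(BJ)/def2-SVP), the barrier in electronic energy above the complex of the two partners in the gas phase reads 15.2 kcal/mol at B3LYP-D3(BJ)/def2-SVP, 15.7 kcal/mol at B3LYP-D3(BJ)/def2-TZVP, 16.2 kcal/mol at M06-2X/6-311+G(d,p), 16.6 kcal/mol at M06-2X/def2-TZVP and 16.2 kcal/mol at ωB97M-V/def2-TZVP. The blind forecast of 7.5 kcal/mol for the barrier in electronic energy above the complex of the two partners at ωB97M-V/def2-TZVP//B3LYP-D3(BJ)/def2-SVP in the gas phase lies 8.7 kcal/mol under the calculated value.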